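Look at what is drawn before you think about any energy. The azide `Clc1cccc([N:3]=[N+:9]=[N-:6])c1` has three nitrogens in a row. N3 carries the chlorophenyl ring, with the chlorine in the meta position. N9 stands in the middle, and N6 at the open end carries no group at all. The alkene `N#CC[CH:2]=[CH2:7]` has two different ends as well. C7 is a bare methylene end, and C2 carries the cyanomethyl group, whose cyano group stands one saturated carbon away from the double bond.

What has to happen? Each end of the azide must bond to one end of the alkene, and a five-membered ring closes. You can pair the ends in two ways. One path, substituted carbon at terminal nitrogen, is `Clc1cccc([N:3]=[N+:9]=[N-:6])c1.N#CC[CH:2]=[CH2:7]>>N#CC[C@@H:2]1[N:6]=[N:9][N:3](c2cccc(Cl)c2)[CH2:7]1`. Here N3-C7 and N6-C2 form, and the product is `N#CC[C@H]1CN(c2cccc(Cl)c2)N=N1`. The other path, substituted carbon at substituted nitrogen, is `Clc1cccc([N:3]=[N+:9]=[N-:6])c1.N#CC[CH:2]=[CH2:7]>>N#CC[C@@H:2]1[N:3](c2cccc(Cl)c2)[N:9]=[N:6][CH2:7]1`. Here N3-C2 and N6-C7 form, and the product is `N#CC[C@H]1CN=NN1c1cccc(Cl)c1`.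

What should you expect from the structures alone? The forecaster reasoned that the cyano group would act on the double bond only inductively. It reasoned that the alkene would be mildly depleted of electrons and that the azide would act as the donor. The forecaster expected that N6 would seek C2 and that C7 would close onto N3. It thought that joining C2 to N3 would press the cyanomethyl group and the aryl ring against one another. The forecaster expected that the substituted carbon at terminal nitrogen path would have the lower barrier.

Before any energy, one convention: unless something else is named, an energy here is an electronic energy at ωB97M-V/def2-TZVP on geometries from B3LYP-D3(BJ)/def2-SVP in the gas phase and a barrier is counted from the separated molecules. The blind forecast that the substituted carbon at terminal nitrogen path would have the lower barrier does not hold: the barrier in electronic energy above the separated molecules at ωB97M-V/def2-TZVP//B3LYP-D3(BJ)/def2-SVP in the gas phase on the substituted carbon at substituted nitrogen path, 18.1 kcal/mol, and that on the substituted carbon at terminal nitrogen path, 18.3 kcal/mol, are about the same.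

Now open up the two saddle points. In each transition state the reacting atoms form a ring of five atoms. Take the path with the substituted carbon at the terminal nitrogen. In the optimised structure, N3-C7 at the transition state of the substituted carbon at terminal nitrogen path, 2.13 Å, and N6-C2, 2.13 Å, are about the same. One definition comes in here: by bond order is meant the Wiberg bond order in the IAO basis, at B3LYP-D3(BJ)/def2-SVP. With that in hand, how far have these bonds come? N3-C7 has made 35% of its change in bond order at the transition state of the substituted carbon at terminal nitrogen path, and N6-C2 has made 37% of its change in bond order.

Now turn to the path with the substituted carbon at the substituted nitrogen. N3-C2 at the transition state of the substituted carbon at substituted nitrogen path, 2.17 Å, is longer than N6-C7, 2.07 Å. N3-C2 has made 33% of its change in bond order at the transition state of the substituted carbon at substituted nitrogen path, and N6-C7 has made 41% of its change in bond order. Where on the way from reactants to products do these two structures stand? The transition state is early in both paths.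

Now put the two paths side by side. The barrier in electronic energy above the separated molecules at ωB97M-V/def2-TZVP//B3LYP-D3(BJ)/def2-SVP in the gas phase of the substituted carbon at terminal nitrogen path and that of the substituted carbon at substituted nitrogen path lie 0.2 kcal/mol apart, which counts as about the same. What verdict can you draw from that? The substituted carbon at substituted nitrogen path and the substituted carbon at terminal nitrogen path lie too close to name a winner.

Where do the two paths end? The reaction energy in electronic energy between the separate, relaxed molecules of the two sides at ωB97M-V/def2-TZVP//B3LYP-D3(BJ)/def2-SVP in the gas phase on the substituted carbon at substituted nitrogen path, -30.8 kcal/mol, and that on the substituted carbon at terminal nitrogen path, -31.4 kcal/mol, are about the same.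

Last, turn to the level used for the geometries. The barrier in electronic energy above the separated molecules at B3LYP-D3(BJ)/def2-SVP in the gas phase on the substituted carbon at substituted nitrogen path, 11.8 kcal/mol, and that on the substituted carbon at terminal nitrogen path, 12.2 kcal/mol, are about the same.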